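`CC(C)[C:9]#[N+:3][O-:7].C/[CH:8]=[CH:6]/C=O>>CC(C)[C:9]1=[N:3][O:7][C@@H:6](C=O)[C@@H:8]1C`

`CC(C)[C:9]#[N+:3][O-:7].C/[CH:8]=[CH:6]/Cl>>CC(C)[C:9]1=[N:3][O:7][C@@H:6](Cl)[C@@H:8]1C`

The two reactions shown share their class: either one, taken from left to right as drawn, is a 1,3-dipolar cycloaddition of a nitrile oxide to an alkene.

One group separates the two drawings: C6 carries a formyl group in the formyl member and a chlorine atom in the chloro member. On the left-hand side of each reaction stand two separate molecules: the nitrile oxide, with an isopropyl group on C9 and the atoms C9, N3 and O7 in a row, and an alkene, with a methyl group on C8 and the changed group on C6. On the right-hand side stands a single molecule with a ring of five atoms: C9, N3, O7, C6 and C8. Two bonds are new on the right-hand side in both members: C9-C8 and O7-C6. The triple bond C9-N3 drops to a double bond, and the double bond C8-C6 drops to a single bond. The formal charges on N3 and O7 are gone. The changed group sits directly on an atom whose bonds change, on both sides: on the left-hand side C6 is an end of the double bond, and on the right-hand side C6 is the ring carbon bonded to O7.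

The same structures, those optimised at B3LYP-D3(BJ)/def2-SVP, are used at both levels; the reaction energies compared are electronic ones, for the gas phase; both reaction energies are defined alike: the difference between the separate, relaxed molecules of the two sides, with the left-hand side subtracted; lower means more negative or less positive, and a lower member is named only where the two differ by more than 1.0 kcal/mol.

At B3LYP-D3(BJ)/def2-SVP the formyl member shows a reaction energy of -37.1 kcal/mol, the chloro member one of -45.3 kcal/mol; the difference comes to 8.2 kcal/mol, and the lower value belongs to the chloro member.

The formyl member's reaction energy at ωB97M-V/def2-TZVP amounts to -44.2 kcal/mol, the chloro member's to -51.6 kcal/mol: the chloro member is lower in reaction energy by 7.4 kcal/mol.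

The difference, the chloro member's reaction energy less the formyl member's, is what a formal exchange would cost or give: the chloro member's reaction forwards together with the formyl member's backwards.

From B3LYP-D3(BJ)/def2-SVP to ωB97M-V/def2-TZVP, -7.1 kcal/mol is the shift of the formyl member's reaction energy and -6.3 kcal/mol that of the chloro member's; with its sign, the difference is -8.2 kcal/mol before and -7.4 kcal/mol after the change, 0.8 kcal/mol apart.

For 865 pairs from 961 reactions of the class, a reaction energy shifts by 7.1 kcal/mol in the median, a difference by 0.5 kcal/mol (sizes only); eight in ten differences change by 1.1 kcal/mol at most; for the 624 pairs that can be ranked at B3LYP-D3(BJ)/def2-SVP, the ranking at ωB97M-V/def2-TZVP is the same in 542, reversed in none and too close to call in 82; this pair was itself counted.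

If the pair is a new one of this class, the difference at B3LYP-D3(BJ)/def2-SVP serves as the estimate at ωB97M-V/def2-TZVP, to within 1.1 kcal/mol eight times out of ten; the ranking is kept in 542 of 624 ranked pairs; single reaction energies are shifted at least twice as much, 7.1 kcal/mol against 0.5 kcal/mol in the median; agreement between the two settings is counted; the accuracy of either level is a separate matter.

For this pair the rule is off by 0.8 kcal/mol, a miss within the 1.1 kcal/mol that covers eight pairs in ten; the chloro member stays the lower member, at B3LYP-D3(BJ)/def2-SVP and at ωB97M-V/def2-TZVP.

How often such an estimate holds was counted on some computed cases of the class; for further cases it may hold less often.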